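In `C[C:6]([CH3:5])=[C:4](C)[N-:10][N+:9]#[C:2]c1ccc(Cl)cc1>>C[C:6](=[CH2:5])/[C:4](C)=[N:10]\[N:9]=[CH:2]\c1ccc(Cl)cc1`, the bond H5-C2 has to be made and the bond H5-C5 has to be broken. As drawn, from left to right, this step is a [1,6] shift of hydrogen from a methyl group, cis to the dipole on the far carbon of the vinyl group, to the nitrile carbon of an N-vinyl nitrile imine, giving an azine. This shift is one of two rival steps of this nitrile imine, and this calculation does not show it to beat the other, ring closure to a 4H-pyrazole. The left side is one neutral molecule with two formal charges, a positive one on N9 and a negative one on N10. Its C2 carries a para-chlorophenyl group and bears no hydrogen, and it is drawn with a triple bond to N9. H5 starts on C5, one of three hydrogens on that methyl carbon. A second methyl group stands on C6, and a third stands on C4. Six atoms make up the chain that H5 spans: C5, C6, C4, N10, N9 and C2. The right side is also one molecule, an isomer of the left side, and it is drawn as an azine free of formal charges. In it, the former H5 sits on C2, beside the para-chlorophenyl group, and C5 is a methylene end with two hydrogens. Along the chain, the drawn bonds alternate anew. C5-C6 rises to a double bond. C6-C4 drops to a single bond. C4-N10 rises to a double bond. N9-C2, drawn triple on the left, is drawn double on the right. The product's chain therefore reads as a carbon-carbon double bond at one end, then a carbon-nitrogen double bond on each side of the nitrogen-nitrogen link, with C2 closing the chain at the aryl end. The class is one in which one molecule becomes another; a single level serves throughout, B3LYP-D3(BJ)/def2-SVP in the gas phase, for geometries and harmonic frequencies too; both reaction energies are differences between the reactant and the product, each at its lowest located minimum, product side less reactant side. A correction of +0.9 kcal/mol leads from this step's reaction energy of -21.7 kcal/mol in electronic energy to -20.8 kcal/mol with zero-point energy. With the count of molecules unchanged no vibration is won from free motion or lost to it; each vibration holds zero-point energy even at absolute zero, and the correction comes from how stiff the vibrations are on either side. Whatever the class, over 17,607 computed steps in which one molecule becomes another, the largest with 26 non-hydrogen atoms, 0.0 kcal/mol is the median correction, and from -0.9 kcal/mol to +1.9 kcal/mol lie four in five; where no class is known, the rule by the count of molecules adds nothing to the electronic reaction energy; keep a margin of 1.9 kcal/mol. In this class by itself 99 steps are counted: a median correction of +0.7 kcal/mol, with four in five from +0.3 kcal/mol to +1.0 kcal/mol; this step lies inside that range. For a further step of the class: add 0.7 kcal/mol to its electronic reaction energy to obtain the one with zero-point energy; margin 0.4 kcal/mol (how far that range reaches from its median: at least four in five of the counted steps stay within that margin); it is the correction's spread that the margin measures: how accurate the reaction energy is at this level is another matter; this class's margin exceeds half of its median correction (0.4 kcal/mol against 0.7 kcal/mol): four in five counted steps are corrected the same way, by anything from +0.3 kcal/mol to +1.0 kcal/mol, so the class's rule gives the sign rather than the amount. Worked on this step, the rule by the count of molecules keeps -21.7 kcal/mol; the calculation has -20.8 kcal/mol; the two lie 0.9 kcal/mol apart, inside the count's margin of 1.9 kcal/mol. The class's rule on this step: -21.7 kcal/mol plus 0.7 kcal/mol gives -21.0 kcal/mol, which lies 0.2 kcal/mol from the computed -20.8 kcal/mol, inside the class's margin of 0.4 kcal/mol; the nearer estimate is the class's. This step's electronic reaction energy is better taken from ωB97M-V/def2-TZVP, which on the same geometries gives -30.1 kcal/mol.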